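`CO[C:3]1=[C:1](C2OCCO2)[CH2:6][S:8](=O)(=O)[CH2:2]1`

On C3 of the drawn ring sits a methoxy group, and on its neighbour C1 sits a second five-membered ring, one with two oxygens, attached through the carbon that lies between those oxygens. The double bond of the reactant joins C1 and C3. The main ring is also five-membered: C1, C3, C2, S8 and C6, with two oxygens on S8. Its two methylene carbons flank the sulfur, C6 bonded to C1 and C2 bonded to C3.

The reaction as drawn is `CO[C:3]1=[C:1](C2OCCO2)[CH2:6][S:8](=O)(=O)[CH2:2]1>>CO[C:3]([C:1](C1OCCO1)=[CH2:6])=[CH2:2].O=[S:8]=O`.

The step drawn here, read from left to right, is a cheletropic loss of sulfur dioxide from a 3-sulfolene to a diene.

Reading across the arrow, C6-S8 breaks and C2-S8 breaks, and S8 leaves with its two oxygens as a separate molecule. What remains is an open chain of four carbons in the sequence C6, C1, C3, C2. In that chain C6-C1 rises to a double bond, C3-C2 rises to a double bond, and C1-C3 drops to a single bond. The methoxy group and the oxygen-containing ring keep all their bonds as drawn.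

The ring is unsymmetrical: C6 has C1 as its neighbour and C2 has C3, so the two bonds to sulfur stand in different surroundings. This leaves several questions open. How high is the barrier? Where along the path does the transition state lie? Do C6-S8 and C2-S8 change together or one after the other? And how do the two ends of the path compare in energy?

Answering these needs two conventions. What follows is electronic energy at B3LYP-D3(BJ)/def2-SVP in the gas phase wherever nothing else is named, with each barrier counted from the minimum at the reactant end of the path. By bond order is meant the Wiberg bond order in the IAO basis, by charge the IAO charge.

The place to look for is the summit of the climb, and the thing to look at there is the distance of each methylene carbon from the sulfur. The transition state comes at 42% of the stretch of the path in which the bonds change. At this summit the two bonds to sulfur stand as follows: 42% into the stretch of the path in which the bonds change, the electronic energy at B3LYP-D3(BJ)/def2-SVP in the gas phase stands at 15.6 kcal/mol above the minimum at the reactant end of the path; C6-S8 is 2.37 Å long (bond order 0.33), C2-S8 is 2.07 Å long (0.52).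

The climb to this point comes out as a barrier in electronic energy above the minimum at the reactant end of the path at B3LYP-D3(BJ)/def2-SVP in the gas phase that comes to 15.6 kcal/mol. Beside it stands a barrier in electronic energy above the minimum at the reactant end of the path at ωB97M-V/def2-TZVP//B3LYP-D3(BJ)/def2-SVP in the gas phase that comes to 29.7 kcal/mol.

Judged by how far the bond changes have come, the transition state is central. As for the two bonds to sulfur, at the transition state, C6-S8 is further along than C2-S8. Bond by bond, C6-S8 reaches half of its change at 37% of the stretch of the path in which the bonds change; C2-S8 reaches half of its change at 53% of that stretch. The path has a single stage.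

Beyond the summit, the next thing to look at is what remains of the attachment of the sulfur to the two methylene carbons.

75% into the stretch of the path in which the bonds change, the electronic energy at B3LYP-D3(BJ)/def2-SVP in the gas phase stands at 7.3 kcal/mol above the minimum at the reactant end of the path; C6-S8 is 2.76 Å long (bond order 0.07), C2-S8 is 2.44 Å long (0.21). The point at 75% of that stretch is not the path's end: its energy stands 12.8 kcal/mol above the minimum at the product end of the path. The step comes with a -5.5 kcal/mol reaction energy in electronic energy between the minima at the two ends of the path at B3LYP-D3(BJ)/def2-SVP in the gas phase. B3LYP-D3(BJ)/def2-SVP puts this step's reaction energy too low: on the same geometries ωB97M-V/def2-TZVP gives +7.4 kcal/mol. In electronic energy the step is therefore uphill, not downhill.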